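Let us look at what is drawn on the board: `c1ccccc1-c1n(c2ncccc2c1/[CH:6]=[CH:1]/C(NC(=O)Nc1ccc(c(c1)OC)OC)=O)C.[CH:2]1=[CH:9]C[CH:4]=[CH:3]1>>COc1ccc(cc1OC)NC(=O)NC([C@H:1]1[C@H:6](c2c3c(n(c2-c2ccccc2)C)nccc3)[C@@H:4]2[CH:3]=[CH:2][C@H:9]1C2)=O`.

Read left to right, the step is a Diels-Alder reaction.

The substrate carries the alkene C1-C6. C1 bears a carbonyl group attached to a urea chain, and that chain ends in a ring with two methoxy groups. C6 bears a fused ring system with a phenyl group and a methyl group on nitrogen. The cyclopentadiene brings the diene C4-C3-C2-C9, and a methylene carbon closes its five-membered ring. On the product side C6-C4 and C1-C9 are new bonds, and the methylene carbon has become a one-carbon bridge. C1-C6 becomes single, as do C4-C3 and C2-C9, while C3-C2 turns into a double bond. We want to know how high this step stands and how long the two new bonds are at the transition state.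

Take somebody who has only this drawing. The forecaster was given the structures, the changing bonds, the method and what was asked, but no number. The forecaster pictured a concerted but asynchronous event. The forecaster reasoned that the carbonyl polarises the alkene and makes C6 the electrophilic end. The diene should therefore attack C6 first, with C6-C4 shorter than C1-C9. The aryl group at C6 should oppose this somewhat. C6 as a substituted, conjugated centre should oppose it as well. The forecaster therefore expected moderate asynchrony.

For the barrier, the forecaster reasoned that conjugation should stabilise the starting alkene and be partly lost on reaction. It reasoned that donation from the ring should raise the acceptor orbital and weaken the dienophile. The substituted carbon should add a further penalty. The forecaster also argued that the large aromatic surface should bind the diene, and that some of this contact should be lost at the transition state. It concluded that each of these costs should add to the barrier.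

Now we turn to the calculation.

Both energies and geometries are those of the neural network potential OrbMol v2. The potential approximates ωB97M-V with def2-TZVPD. A small network trained on related steps at the potential's target DFT level corrected both geometries and energies.

Throughout, the scale is gas-phase electronic energy, from the two partners' complex.

For the step as a whole we have a reaction energy that comes to -16.7 kcal/mol from one end of the path to the other. The climb to the saddle point comes out as a 23.0 kcal/mol barrier. The blind forecast of 22.0 kcal/mol for the barrier came out 1.0 kcal/mol too low. The start is one located arrangement of the partners, in one conformer, which need not be the lowest.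

Next we look at the bonds themselves. The charges and the Wiberg bond orders were taken from GFN2-xTB. Within the old diene, the saddle point shows a C4-C3 bond order of 1.44 at the saddle point, a C3-C2 bond order of 1.40 and a C2-C9 bond order of 1.49. The old alkene shows a C1-C6 bond order of 1.40. For the two new bonds we read a C6-C4 bond order of 0.35 and a C1-C9 bond order of 0.27.

On the product side we find C6-C4 of length 1.57 Å at the product end of the path and C1-C9 measuring 1.58 Å in the path's last minimum.

Let us go back to the saddle point and take the bond at C6, with a C6-C4 separation of 2.12 Å at the saddle point. The guess of 2.13 Å for C6-C4 ended up 0.01 Å too long.

The partner bond at C1 stands beside it, with a C1-C9 distance of 2.30 Å at the saddle point. The guess of 2.42 Å for C1-C9 turned out 0.12 Å too long. The carbonyl group on the alkene lies away from the diene (exo), and the other approach is not told here.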